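The bonds to be made and broken stand between the labelled atoms of `C=C/[CH:8]=[N+:9](/C)[O-:6].FC(F)(F)[N:5]=[CH2:4]>>C=C[C@@H:8]1[N:9](C)[O:6][CH2:4][N:5]1C(F)(F)F`. The step drawn here, read from left to right, is a 1,3-dipolar cycloaddition of a nitrone to an imine. Two bonds form: C8-N5 joins the nitrone carbon to the imine nitrogen, and O6-C4 joins the nitrone oxygen to the imine carbon. What is broken is one component of each of two double bonds: C8-N9 drops to a single bond, and N5-C4 drops to a single bond. In the nitrone, C8 carries one hydrogen and a vinyl group, while N9 carries a methyl group and O6. N9 bears the formal positive charge and O6 the formal negative charge. In the imine, C4 is a methylene end and N5 carries the trifluoromethyl group. The product is drawn with neither formal charge. Its ring holds five atoms, in the sequence C8, N9, O6, C4, N5. In this ring C8 is a stereocentre, bonded to hydrogen, the vinyl group, N9 and N5, and it is drawn as one configuration. Every barrier here is an electronic energy at B3LYP-D3(BJ)/def2-SVP; no structure was relaxed in a solvent model: each such model acts on the gas-phase geometries as they are; a barrier is counted from the separated molecules. The transition state computed for this step is the exo one; the endo one lies lower in energy. From the gas phase to a conductor-like polarizable continuum model of acetonitrile this step's barrier goes from 5.0 kcal/mol to 6.7 kcal/mol: the change of medium shifts the barrier by +1.7 kcal/mol. Taking the 63 counted steps of the class together, eight of ten shifts lie from +2.4 kcal/mol to +4.8 kcal/mol, around a median of +3.7 kcal/mol; this step belongs to those counted and lies below that span. Should a further step of the class come up, add 3.7 kcal/mol to the value in the gas phase, and the result estimates that step's barrier in the conductor-like model of acetonitrile, in most cases within 1.3 kcal/mol, the farthest that the span runs from its median; what the margin covers is the shift's spread among the counted steps, not a model's error. Carried out on this step, the rule gives 5.0 kcal/mol plus 3.7 kcal/mol, that is 8.7 kcal/mol; the calculation in the conductor-like model of acetonitrile gives 6.7 kcal/mol; the two lie 2.0 kcal/mol apart, outside the margin; without the 3.7 kcal/mol of the rule the gap is 1.7 kcal/mol, the smaller of the two: here the 3.7 kcal/mol takes the estimate further off.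

How often such an estimate holds was counted on some computed cases of the class; for further cases it may hold less often.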